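`CC(=O)Oc1cccc([C:5]#[N+:3][S-:7])c1.Cl[C:6]#[CH:9]`

Notes to self, reading the drawing. C5 carries a benzene ring, and that ring bears an acetate ester through the ester's single-bonded oxygen, with one ring carbon between the two substituted positions. C5 is triple-bonded to N3, and N3 carries S7 at the end of the chain. N3 has the formal plus charge and S7 the formal minus charge. S7 has no other neighbour. So the whole molecule is `CC(=O)Oc1cccc([C:5]#[N+:3][S-:7])c1`, plainly `CC(=O)Oc1cccc(C#[N+][S-])c1`.

The partner is chloroethyne, `Cl[C:6]#[CH:9]`. C6 bears the chlorine, C9 bears a hydrogen, and a triple bond joins the two carbons. Each end of that triple bond has one substituent, and the two substituents are different.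

The whole change, as drawn, is `CC(=O)Oc1cccc([C:5]#[N+:3][S-:7])c1.Cl[C:6]#[CH:9]>>CC(=O)Oc1cccc(-[c:5]2[n:3][s:7][c:6](Cl)[cH:9]2)c1`.

Two bonds form: C5-C9 forms at the aryl-bearing carbon and the hydrogen-bearing carbon, and S7-C6 forms at the sulfur end and the chlorine-bearing carbon. In the same step, the triple bonds C5-N3 and C9-C6 go down in order and both end up as ring bonds. Nothing breaks outright.

The product is `CC(=O)Oc1cccc(-[c:5]2[n:3][s:7][c:6](Cl)[cH:9]2)c1`, an isothiazole. Its new ring is five-membered and holds three carbons, one nitrogen and one sulfur, with the nitrogen and the sulfur adjacent. Going round from C5, the ring runs N3, S7, C6, C9 and back to C5. The chlorine stays on C6, which now sits next to S7. The hydrogen stays on C9, which now sits between C6 and C5. The benzene ring stays on C5, next to N3, and the ester stays where it was on that ring, with none of its bonds changed. The drawn product carries no formal charges.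

For this reaction's class there is a card, counted over 41 reactions that we computed ourselves; as drawn, each is a 1,3-dipolar cycloaddition of a nitrile sulfide to an alkyne, and each has a path that joins its two ends; all of them are computed here along the path that bonds the substituted carbon of the alkyne to the sulfur end of the dipole, and pair a nitrile sulfide with a terminal alkyne; the same holds of this reaction, which is not one of them. The level is ωB97M-V/def2-TZVP//B3LYP-D3(BJ)/def2-SVP in the gas phase, the energies are electronic, and a barrier counts from the separated molecules. The card's barriers have a median of 8.4 kcal/mol, which is the card's estimate for this reaction; eight of ten lie between 5.6 kcal/mol and 11.5 kcal/mol. How far such an estimate carries, the members show: left out in turn and given the median of the others, they are missed by 1.9 kcal/mol on the mean; for 44% of them the estimate lies within two kcal/mol. This reaction's barrier from the calculation itself is 11.4 kcal/mol. Against the card's middle eight tenths this barrier lies at the span's upper edge. The estimate came out 3.0 kcal/mol too low, a miss larger than the card's mean error of 1.9 kcal/mol. At the saddle point, C5-C9 measures 2.16 Å to 2.36 Å in eight of ten of the card's reactions; the estimate, their median, is 2.24 Å, the calculated length 2.31 Å, 0.07 Å apart; S7-C6 measures 2.71 Å to 3.32 Å in eight of ten of the card's reactions; the estimate, their median, is 2.85 Å, the calculated length 2.77 Å, 0.08 Å apart. Which of the two forming bonds is the longer, the estimate has right: S7-C6. By how far its bonds have changed, this is an early transition state.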